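At the saddle point of this step, how far has each changing bond come?

The reaction as drawn is `C[C:7]1=[CH:13][CH2:11][CH2:8][CH:10]=[C:12]1c1ccccn1.[CH:4]#[CH:2]>>C[c:7]1[cH:13][cH:11][cH:8][cH:10][c:12]1-c1ccccn1.[CH2:4]=[CH2:2]`.

As drawn, from left to right, this step is a transfer of two hydrogens from a cyclohexadiene to an alkyne, drawn as one step.

Partner A is `C[C:7]1=[CH:13][CH2:11][CH2:8][CH:10]=[C:12]1c1ccccn1`, which bears H8, H11, C7, C8, C10, C11, C12 and C13, and partner B is `[CH:4]#[CH:2]`, which bears C2 and C4.

Which bonds have to change? Partner A carries a six-membered ring with two neighbouring saturated carbons. These are C11, which holds H11, and C8, which holds H8. The drawing moves H11 to C4 and H8 to C2. So H11-C11 and C8-H8 break, and H11-C4 and H8-C2 form: two bonds break and two form. C4-C2 is drawn triple in partner B and double in the product. Beside the reacting atoms, the ring carries a methyl group on C7 and a pyridine ring on C12. Two questions stay open. Do the hydrogens travel in one event or one at a time, and how far have they moved at the top of the path?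

Is there one event? The path runs in one stage. The saddle point has a single imaginary frequency of 1266i cm-1. Within that path, the bonds run as pairs: along the path H8-C2 and H11-C4 change together, and along the path H11-C11 and C8-H8 change together.

Where do the hydrogens stand at the saddle point? The optimised structure has 1.52 Å for H11-C4 and 1.51 Å for H8-C2 and 1.25 Å for H11-C11 and 1.26 Å for C8-H8 at the transition state. The two bonds that break began with H11-C11 measuring 1.10 Å at the reactant end of the path and C8-H8 measuring 1.11 Å.

How far has each bond come? Bond orders are Wiberg bond orders in the IAO basis and charges are IAO charges, at B3LYP-D3(BJ)/def2-SVP. The new bonds show an H11-C4 bond order of 0.31 at the transition state and an H8-C2 bond order of 0.32. On the ring side, the bond order of H11-C11 at the transition state, 0.61, and that of C8-H8, 0.60, are about the same. Counted as progress, the four forming and breaking bonds have made 34% of their change in bond order on average at the transition state, and H11-C4, H8-C2, H11-C11 and C8-H8 are about equally far along at the transition state. This is an early transition state.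

What are the other bonds doing at that point? In the ring, C11-C8 and C7-C13 show a C11-C8 bond order of 1.11 at the transition state and a C7-C13 bond order of 1.70. Partner B keeps a C4-C2 bond order of 2.49.

How high is the climb to this structure? What follows is free energy (harmonic, 1 M) at PBE0-D3(BJ)/def2-TZVP on geometries from B3LYP-D3(BJ)/def2-SVP in the gas phase, with each barrier counted from the complex of the two partners, wherever nothing else is named. In the calculation, the barrier in free energy (harmonic, 1 M) above the complex of the two partners in the gas phase, always with the saddle point and the minima on both sides as optimised at B3LYP-D3(BJ)/def2-SVP, comes to 28.6 kcal/mol at B3LYP-D3(BJ)/def2-SVP, 30.7 kcal/mol at B3LYP/6-31G(d), 35.9 kcal/mol at ωB97X-D/6-311+G(d,p), 35.3 kcal/mol at ωB97X-D/def2-TZVP and 27.0 kcal/mol at PBE0-D3(BJ)/def2-TZVP.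

What does it cost to bend each partner into shape? The electronic distortion energy of partner B at B3LYP-D3(BJ)/def2-SVP in the gas phase, 13.8 kcal/mol, is smaller than that of partner A, 23.9 kcal/mol. Once bent, the partners meet with an electronic interaction energy of -14.2 kcal/mol between the two distorted partners at the transition state at B3LYP-D3(BJ)/def2-SVP in the gas phase.

Where does the step end? The path closes in `Cc1ccccc1-c1ccccn1` and `C=C`, with a reaction energy of -51.9 kcal/mol between the minima at the two ends of the path, in free energy (harmonic, 1 M) at PBE0-D3(BJ)/def2-TZVP//B3LYP-D3(BJ)/def2-SVP in the gas phase.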